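Which bonds have to be made and broken in `O=[N+]([O-])c1ccc(-c2ccc[c:3]([N:9]=[N+:7]=[N-:6])[n:1]2)cc1>>O=[N+]([O-])c1ccc(-c2ccc[c:3]3[n:9][n:7][n:6][n:1]23)cc1`?

As drawn, from left to right, this step is an azide-tetrazole ring closure.

One bond has to be made, N1-N6, and the drawing shows none broken. C3-N9 gains double-bond character: the reactant has it as a single bond from a ring carbon to the azide group, and the product has it as a bond of the new ring.

What is the reactant? It is built on a six-membered pyridine ring, with N1 as the ring nitrogen. C3 is one of the two ring carbons bonded to N1, and it bears the azide group, a chain running from N9 through N7 to N6. As drawn, N7 carries a positive formal charge and N6 a negative one.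

What is the product? N6, the end of that chain, is bonded to N1, and C3, N9, N7, N6 and N1 make up a five-membered ring with four nitrogens in it. This ring shares C3 and N1 with the six-membered ring. N7 and N6 carry no formal charge in this structure.

What stands at the reacting atoms? The second ring carbon bonded to N1 bears a para-nitrophenyl group, which places that aryl substituent one atom away from N1. N1 in the product has three neighbours: C3, N6 and this carbon. C3 bears its ring neighbours and N9.

Each barrier stands above the reactant at its lowest located minimum; every barrier here is an electronic energy at B3LYP-D3(BJ)/def2-SVP; the structures are the gas-phase ones throughout, and a solvent model is laid on them in single-point calculations. From the gas phase to a conductor-like polarizable continuum model of acetonitrile this step's barrier goes from 21.4 kcal/mol to 20.0 kcal/mol; that makes a shift of -1.4 kcal/mol. With 414 steps of this class counted, the shifts centre on a median of -1.2 kcal/mol, with eight of ten inside -1.8 kcal/mol to -0.5 kcal/mol; this step belongs to those counted and lies within that span. When a further step of the class is taken up, to get the barrier in the conductor-like model of acetonitrile, take 1.2 kcal/mol off the one in the gas phase, plus or minus 0.7 kcal/mol, the span's greatest distance from the median; such a margin leaves the continuum model's own error aside; with 0.7 kcal/mol of margin on 1.2 kcal/mol, eight cases of ten share the sign of the shift, while its size runs from -1.8 kcal/mol to -0.5 kcal/mol. With this step's own numbers the rule reads 21.4 kcal/mol less 1.2 kcal/mol, or 20.2 kcal/mol; the barrier computed in the conductor-like model of acetonitrile is 20.0 kcal/mol; the two lie 0.2 kcal/mol apart, inside the margin; the barrier in the gas phase, left as it is, lies 1.4 kcal/mol from the value computed in the conductor-like model of acetonitrile.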